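`C[S@@+]([O-])C[C:8](c1cnccn1)=[O:4].[FeH2:5]<-1<-2(<-[NH:1](CC[P:3]2(C)C)CC[P]1(C)C)<-[C-]#[O+]>>C[S@@+]([O-])C[C@@H:8](c1cnccn1)[O-:4].[FeH+:5]<-1<-2(<-[C-]#[O+])<-[P](CC[NH:1]1CC[P:3]2(C)C)(C)C`

Start at the methyl group on the sulfinyl sulfur and walk along the methylene to C8, which carries O4 and a pyrazine ring. A neural network potential named OrbMol v2 provided both energies and geometries. The two molecules lie together as one complex at the start. Now cross to the metal: what sits on Fe5? In the starting complex Fe5 bears carbon monoxide and an amine pincer with two dimethylphosphino arms. The amine nitrogen N1 carries H1, and Fe5 also carries the hydrides H5a and H5b. What happens here? What happens here is the shift of a hydride from a pincer complex of iron to a carbonyl group, as far as the ion pair. As drawn, C8-H5b forms, and Fe5-H5b breaks. This is a single step of the cycle, from a complex treated as formed. All three points were computed with paired spins, as a singlet.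

The forecaster had the drawing, the kind of step, the method and a note on the starting form, and no number. The forecaster placed the hydrides H5a and H5b opposite each other on the iron, where each weakened the other's bond strongly and left H5b unusually ready to go. It counted the electron-rich phosphino arms with their small methyl groups and the amine donor as a further push, saw only a mild pull from the single carbon monoxide, and found little steric hindrance. On the acceptor side it noted that the electron-poor diazine ring and the sulfinyl-bearing methylene activated C8 and served the developing alkoxide on O4 well. The amine hydrogen H1, it reasoned, was placed to hydrogen-bond to O4 and steady the growing negative charge, with the sulfinyl oxygen or a ring nitrogen perhaps helping. Charge separation in the gas phase normally cost a lot, the forecaster granted, yet here the partners stayed in close contact, the strong hydride H5a stabilised the vacant site on the cation, and the contact from H1 tightened into a strong ion pair. It judged the step almost thermoneutral and slightly uphill, with a moderate barrier, partly as the starting minimum probably held the hydrogen-bonded complex already. With such balanced energetics and a reactive hydride, it put the saddle early to central, the iron-hydrogen bond stretched only a little and the carbon-hydrogen bond still long, as that bond formed late along a soft transfer coordinate.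

Now turn to the calculation. OrbMol v2 imitates ωB97M-V/def2-TZVPD, and a small network taught at this level on like steps corrected its electronic energies. Zero-point energy is not part of the electronic energies, and a hydrogen moves in this step. The zero is the first minimum, with gas-phase electronic energy. What must the step climb? It crosses a barrier that comes to 3.8 kcal/mol. One conformer and arrangement of the partners was followed, and a lower one may exist. For the barrier the guess was 9.0 kcal/mol, 5.2 kcal/mol too high. The step ends 3.1 kcal/mol below its start. For the end minus the start the forecast was 2.0 kcal/mol, 5.1 kcal/mol too high.

What does the transition state look like? At the saddle point C8-H5b stands at 1.68 Å. For C8-H5b at the transition state the guess stood at 1.70 Å, 0.02 Å too long. Fe5-H5b comes to 1.66 Å at the transition state. For Fe5-H5b at the saddle point the forecast stood at 1.63 Å, 0.03 Å too short. N1-H1 is 1.03 Å in the transition state, while O4···H1 stands at 1.77 Å at the saddle. At the saddle point O4-C8 is 1.25 Å. Fe5-H5a comes to 1.54 Å in the transition state, and at the saddle point Fe5-P3 comes to 2.18 Å. Fe5-N1 is 2.07 Å at the saddle.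

And what holds the ions in the second minimum? At the end H1 is still on N1 and holds O4, and the two ions lie together as a pair. The drawing leaves it out, but at the end H5b is still held by Fe5 as well. No bond lengths are given for the start and the end, as too few were checked.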